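`[CH:4]#[N+:6][O-:7].N#CC[N:2]=[CH2:3]`

Start with the bonds you have to make: C4-N2 and O7-C3, in the reaction `[CH:4]#[N+:6][O-:7].N#CC[N:2]=[CH2:3]>>N#CC[N:2]1[CH:4]=[N:6][O:7][CH2:3]1`. As drawn, from left to right, this step is a 1,3-dipolar cycloaddition of a nitrile oxide to an imine. Read the left side with me. In `[CH:4]#[N+:6][O-:7]` the carbon C4 carries one hydrogen and is triply bonded to N6, and N6 in turn carries O7, with a formal plus charge on N6 and a formal minus charge on O7. In `N#CC[N:2]=[CH2:3]` a double bond joins N2 to C3, a methylene end, and N2 also carries a methylene group that bears the cyano group.

Now the right side. The product `N#CC[N:2]1[CH:4]=[N:6][O:7][CH2:3]1` holds a five-membered ring. Walk around it and you meet N2, C4, N6, O7 and C3, in that order. So C4 is now attached to N2, and O7 to C3. N2-C3 drops to a single bond. C4 and N6 stay joined, by a double bond in the drawing, and C4 keeps its hydrogen. N6-O7 is drawn single on both sides, and the formal charges are gone on the right. The cyano group is drawn alike on both sides, and nothing in the drawing breaks outright.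

You need two conventions before we walk the path. By bond order is meant the Wiberg bond order in the IAO basis. Unless something else is named, an energy here is an electronic energy at B3LYP-D3(BJ)/def2-SVP in the gas phase, and a barrier is counted from the complex of the two partners.

Put your finger on the atom pairs C4 and N2, then O7 and C3. 25% into the stretch of the path in which the bonds change, the electronic energy at B3LYP-D3(BJ)/def2-SVP in the gas phase stands at 15.5 kcal/mol above the complex of the two partners; C4-N2 is 2.09 Å long (bond order 0.29), O7-C3 is 2.38 Å long (0.18).

Where does the transition state lie? The transition state lies at 28% of the stretch of the path in which the bonds change. Judged by how far the bond changes have come at the transition state, 26% on average (under 40% early, over 60% late), the transition state is early; the per cent of the stretch says where it lies on the way, which is another measure.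

How high is the climb to it? The calculation gives a barrier in electronic energy above the complex of the two partners at B3LYP-D3(BJ)/def2-SVP in the gas phase that comes to 15.7 kcal/mol. Right beside it stands a barrier in electronic energy above the complex of the two partners at ωB97M-V/def2-TZVP//B3LYP-D3(BJ)/def2-SVP in the gas phase that comes to 18.2 kcal/mol.

Do the two new bonds change together or one after the other? Along the path C4-N2 changes before O7-C3. Take each new bond in its own right: C4-N2 reaches half of its change at 39% of the stretch of the path in which the bonds change, and O7-C3 reaches half of its change at 60% of that stretch. Along the path the bonds change in one stage.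

Now go down the far side and look at the same atom pairs, C4 with N2 and O7 with C3. 98% into the stretch of the path in which the bonds change, the electronic energy at B3LYP-D3(BJ)/def2-SVP in the gas phase stands at 28.0 kcal/mol below the complex of the two partners; C4-N2 is 1.42 Å long (bond order 1.04), O7-C3 is 1.44 Å long (0.93). At 98% of that stretch the path is not yet at its end: the energy there lies 3.4 kcal/mol above the minimum at the product end of the path. The step as a whole carries a -31.4 kcal/mol reaction energy in electronic energy between the minima at the two ends of the path at B3LYP-D3(BJ)/def2-SVP in the gas phase.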